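Let us start with what the forecaster could see, and what not. On the board stood the two drawn molecules, the product, the list of bonds that change, and the question; no computed number was on the board. We write the same thing up: `CC(=O)[C:9]#[N+:5][O-:3].C[C:4](C)=[CH:7]C=O>>CC(=O)[C:9]1=[N:5][O:3][C:4](C)(C)[C@H:7]1C=O`. To give the molecules names, partner A is `CC(=O)[C:9]#[N+:5][O-:3]`, which bears O3, N5 and C9, and partner B is `C[C:4](C)=[CH:7]C=O`, which bears C4 and C7. In partner A the atoms C9, N5 and O3 stand in a row, with an acetyl group on C9. In partner B, C4 carries two methyl groups and C7 carries the aldehyde group. C9-C7 forms and O3-C4 forms, so a five-membered ring closes in the product.

Now the reasoning toward the barrier. The forecaster reasoned that the acetyl group would make the one molecule electron-poor, and that the aldehyde group would do the same for the other. It reasoned that the two would therefore be poorly paired electronically. The forecaster thought that the two methyl groups on C4 would stand in the way of the approaching oxygen, and that an alkene with three substituents should react sluggishly. From all this it expected a barrier above the smallest ones it would associate with additions of this kind.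

Then the lengths. The forecaster argued that C4 should carry partial positive character best, and that the carbon end of the other molecule should go for C7. It expected C9-C7 to be the more advanced of the new bonds at the saddle point, and it expected O3-C4 to be the longer one, stretched further by the methyl groups. Finally, the forecaster reasoned that the reaction should release much energy, so that the saddle point should come early.

Let us now go through the computed saddle point, geometry first. The reacting atoms form a ring of five atoms there, and the optimised structure has a C9-C7 distance of 2.23 Å at the transition state. On that carbon-carbon contact, the forecast of 2.15 Å for C9-C7 came out 0.08 Å too short, which counts as a hit. Across the ring we find an O3-C4 distance of 2.24 Å. The forecast of 2.50 Å for O3-C4 came out 0.26 Å too long. For scale, the new bonds settle at a C9-C7 distance of 1.52 Å at the product end of the path and an O3-C4 distance of 1.48 Å.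

How far have the bonds come electronically? A word on terms: by bond order is meant the Wiberg bond order in the IAO basis, by charge the IAO charge, at B3LYP-D3(BJ)/def2-SVP. In these terms C9-C7 stands at 30% of its change in bond order at the transition state, and O3-C4 stands at 27% of its change in bond order. Within partner A we read a C9-N5 bond order of 2.06 and an N5-O3 bond order of 1.42, and within partner B a C7-C4 bond order of 1.47. Averaged, the two forming bonds have made 28% of their change in bond order on average. As to where the saddle point lies on the path, the blind forecast that the transition state would be early holds: the saddle point is early.

What does it cost to bring the two molecules into shape? For the energies we fix a convention: the level is M06-2X/def2-TZVP//B3LYP-D3(BJ)/def2-SVP in the gas phase and the energies are given in electronic energy, unless something else is named; a barrier is counted from the complex of the two partners. Bending the three-atom row takes 19.9 kcal/mol of electronic energy to distort partner A into its transition-state shape at B3LYP-D3(BJ)/def2-SVP in the gas phase. The alkene asks for 7.1 kcal/mol of electronic energy to distort partner B into its transition-state shape at B3LYP-D3(BJ)/def2-SVP in the gas phase. Set against these stands an electronic interaction energy of -20.8 kcal/mol between the two distorted partners at the transition state at B3LYP-D3(BJ)/def2-SVP in the gas phase. From one end of the path to the other the calculation gives a reaction energy of -33.8 kcal/mol in electronic energy between the minima at the two ends of the path at M06-2X/def2-TZVP//B3LYP-D3(BJ)/def2-SVP in the gas phase. That leaves the height of the climb, for which we obtain a barrier in electronic energy above the complex of the two partners at M06-2X/def2-TZVP//B3LYP-D3(BJ)/def2-SVP in the gas phase that comes to 21.3 kcal/mol. For this last item, the blind forecast of 15.0 kcal/mol for the barrier in electronic energy above the complex of the two partners at M06-2X/def2-TZVP//B3LYP-D3(BJ)/def2-SVP in the gas phase came out 6.3 kcal/mol too low.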